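`C/[N:3]=[CH:6]/[N-:1][N+:2]#[C:7]c1cccnc1`

How does this open chain turn into a ring, and what does that cost?

How close has C7 come to N3 at the top of the climb? Let us start from the drawing, `C/[N:3]=[CH:6]/[N-:1][N+:2]#[C:7]c1cccnc1>>C[n:3]1[cH:6][n:1][n:2][c:7]1-c1cccnc1`.

As drawn, from left to right, this step is a ring closure of an N-imidoyl nitrile imine to a 4H-1,2,4-triazole.

Read the left side atom by atom. A methyl group sits on N3, and N3 is double-bonded to C6, which carries one hydrogen. C6 is joined to N1, the atom with the negative formal charge. N1 is joined to N2, the atom with the positive formal charge, and N2 is triple-bonded to C7, which bears the pyridine ring. The product on the right holds a new ring of five atoms. The one new bond is C7-N3, and no bond breaks.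

To follow the bonds along the way, note that bond orders are Wiberg bond orders in the IAO basis and charges are IAO charges, at B3LYP-D3(BJ)/def2-SVP. Several questions are open now. How long is C7-N3 at the transition state? What do the neighbouring bonds C7-N2, C6-N3 and N1-C6 look like there? How high is the climb, and where does the step end?

The calculation places the two chain ends with C7-N3 measuring 2.46 Å at the transition state, and the path finishes with C7-N3 measuring 1.38 Å at the product end of the path. How much of the new bond is there at that saddle point? C7-N3 stands at 12% of its change in bond order at the transition state, with a C7-N3 bond order of 0.19. Around it the chain has a C7-N2 bond order of 2.20, a C6-N3 bond order of 1.73 and an N1-C6 bond order of 1.19.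

What about the charges on the two atoms that meet? For C7 the computed values are a charge of 0.08 e on C7 at the reactant end of the path and a charge of 0.15 e on C7 at the transition state. For N3 they are a charge of -0.35 e on N3 at the reactant end of the path and a charge of -0.33 e on N3 at the transition state.

Where does this point lie between reactant and product? The transition state is early, and along the path the bonds change in one stage.

That leaves the energy, and here the convention matters: energies are given in electronic energy at ωB97M-V/def2-TZVP//B3LYP-D3(BJ)/def2-SVP in the gas phase, unless something else is named, and a barrier is counted from the reactant at its lowest located minimum. The computed climb comes out as a barrier of 4.8 kcal/mol in electronic energy above the reactant at its lowest located minimum at ωB97M-V/def2-TZVP//B3LYP-D3(BJ)/def2-SVP in the gas phase. For the end of the step the calculation gives a reaction energy of -61.6 kcal/mol in electronic energy between the separate, relaxed molecules of the two sides at ωB97M-V/def2-TZVP//B3LYP-D3(BJ)/def2-SVP in the gas phase.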